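`OO[C:8]1([OH:2])C[CH2:6]1.O=[C:4]=[O:5]`

On a three-membered carbon ring, C8 carries a hydroperoxy group and a hydroxyl group made up of O2 and H2, and its ring neighbour C6 is a methylene carbon: `OO[C:8]1([OH:2])C[CH2:6]1.O=[C:4]=[O:5]>>O=[C:4]([OH:5])[CH2:6]C[C:8](OO)=[O:2]`. In this step a carbon-carbon bond forms, a hydrogen-oxygen bond forms, a carbon-carbon bond breaks, a hydrogen-oxygen bond breaks, a carbon-oxygen single bond becomes a double bond and a carbon-oxygen double bond becomes a single bond; the steps of its class, steps that start from two molecules, taken from a public data set and computed anew, all share this pattern of bonds between the same elements. For the class it counts which bonds change and which of them share an atom, nothing else in the molecules; no member has more than 10 non-hydrogen atoms. The third ring atom is an unlabelled methylene carbon bonded to both C6 and C8, and C8 itself bears no hydrogen. The second molecule is carbon dioxide, whose central carbon C4 bears only two doubly bonded oxygens, one of them O5. C6-C8 breaks, which opens the three-membered ring, and C6-C4 forms, which joins the methylene carbon C6 to the carbon of carbon dioxide. O2-H2 breaks and O5-H2 forms, which moves the hydroxyl hydrogen from O2 to O5. C8-O2 rises to a double bond, and C4-O5 drops to a single bond. At the transition state the reacting atoms form a ring of six atoms: C6, C8, O2, H2, O5 and C4. The product, `O=[C:4]([OH:5])[CH2:6]C[C:8](=[O:2])OO`, is an open chain of four carbons in which C4 now bears a carboxylic acid group and C8 a peroxy acid group with O2 as its carbonyl oxygen. Geometries from B3LYP-D3(BJ)/def2-SVP; on them electronic energies in the gas phase, barriers from the separated molecules. From B3LYP/def2-SVP to B3LYP-D3(BJ)/def2-SVP this step's barrier goes from 35.3 kcal/mol to 29.6 kcal/mol: by -5.7 kcal/mol. That move has a median of -6.4 kcal/mol in its class (119 steps computed alike) and runs from -8.1 kcal/mol to -5.0 kcal/mol in eight of ten: this step lies inside that span. For a next step of this class computed alike, add the class's median to its barrier at B3LYP/def2-SVP and allow 1.7 kcal/mol either way for the barrier at B3LYP-D3(BJ)/def2-SVP: it held in eight of ten or more of these steps. If nothing is added, this step's barrier at B3LYP/def2-SVP is 5.7 kcal/mol off the one at B3LYP-D3(BJ)/def2-SVP; adding the median gives 28.9 kcal/mol and leaves 0.7 kcal/mol: within the allowance. This step is itself among the 119 steps counted.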